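A: Look at `C=[C:7]([O:6]N)[NH:4][CH2:2]C`. C7 is the inner carbon of a terminal alkene, and it carries two heteroatoms: O6, which bears an amino group, and N4, which bears one hydrogen and the ethyl group through C2.

B: And the products?

A: `C[CH2:2][O:6]N` and `C=[C:7]=[NH:4]`. The ethyl carbon changes partner. C2-O6 forms, C2-N4 breaks, C7-O6 breaks. In the drawing N4-C7 rises to a double bond, which leaves a cumulated fragment.

B: So the reacting atoms C2, N4, C7 and O6 make a ring of four atoms at the transition state. What would one expect from the drawing alone?

A: The forecaster pictured O6 attacking the saturated carbon C2 with N4 as the leaving group. It reasoned that a migrating saturated carbon would be bound to two heteroatoms at once with poor overlap, and that a primary ethyl group would offer no help to the cationic character it acquires. The forecaster judged N4 a poor leaving group and the cumulated product a high-energy one, so it expected the products to pull the system forward only weakly. The barrier should therefore be that of a forbidden-type four-centre shift.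

B: And the sequence?

A: The forecaster thought that the displacement at C2 would come first. Only once N4 had lone-pair character should C7-O6 lengthen. It expected C2-N4 to change before C7-O6, and it expected the path to run in two stages through one saddle point. With partial bonds of both kinds at C2, the transition state should be central.

B: Then let us walk the path. Conventions, please.

A: For the energies, the level is B3LYP-D3(BJ)/def2-SVP in the gas phase and the energies are given in electronic energy, unless something else is named; a barrier is counted from the minimum at the reactant end of the path. Also, bond orders are Wiberg bond orders in the IAO basis.

B: Where do the three bonds stand at the start of the stretch?

A: Look at the ethyl carbon between its two heteroatoms: 1% into the stretch of the path in which the bonds change, the electronic energy at B3LYP-D3(BJ)/def2-SVP in the gas phase stands at 33.5 kcal/mol above the minimum at the reactant end of the path; C2-O6 is 2.30 Å long (bond order 0.03), C2-N4 is 1.71 Å long (0.90), C7-O6 is 1.37 Å long (0.99).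

B: How high is the top?

A: The calculation gives an 83.4 kcal/mol barrier in electronic energy above the minimum at the reactant end of the path at B3LYP-D3(BJ)/def2-SVP in the gas phase. A second functional on the same geometry yields an 85.5 kcal/mol barrier in electronic energy above the minimum at the reactant end of the path at ωB97M-V/def2-TZVP//B3LYP-D3(BJ)/def2-SVP in the gas phase.

B: Set that against the estimate.

A: On the height: the blind forecast of 55.0 kcal/mol for the barrier in electronic energy above the minimum at the reactant end of the path at B3LYP-D3(BJ)/def2-SVP in the gas phase came out 28.4 kcal/mol too low.

B: Where on the path does the top lie?

A: The transition state comes at 38% of the stretch of the path in which the bonds change. The blind forecast that the transition state would be central holds: judged by how far the bond changes have come, the transition state is central.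

B: Past the top, I would look at the bond from C7 to O6, and at what remains between C2 and N4.

A: On the product side, 76% into the stretch of the path in which the bonds change, the electronic energy at B3LYP-D3(BJ)/def2-SVP in the gas phase stands at 54.0 kcal/mol above the minimum at the reactant end of the path; C2-O6 is 1.49 Å long (bond order 0.86), C2-N4 is 2.60 Å long (0.02), C7-O6 is 1.72 Å long (0.47).

B: Which of the two breaking bonds goes when?

A: As to the sequence, the blind forecast that C2-N4 would change before C7-O6 along the path holds: along the path C7-O6 lags behind C2-N4.

B: Is there a division of the path into parts?

A: Regarding the shape of the path, the forecast that the path would run in two stages does not hold: along the path the bonds change in one stage.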